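Start with what you can read straight off the drawing. Here are the two molecules: `C=C/[CH:2]=[N+:6](\C)[CH2-:1]` and `C[C:8]#[C:5]c1ccoc1`. Look at the left-hand one. N6 carries a methyl group and a formal positive charge, and it stands between two carbons. C1 is a methylene end with a formal negative charge, and C2 bears one hydrogen and a vinyl group. Now the second molecule, an alkyne. C8 carries a methyl group. C5 carries a furan ring, joined through a ring carbon that is not bonded to the oxygen. What do you see at the reacting atoms? The two ends of the triple bond carry different groups, and the two carbon ends of the other molecule differ as well: C1 has only hydrogens on it, while C2 has the vinyl group.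

What has to happen? C1 and C2 must each find a bonding mate among C5 and C8, and a ring of five atoms closes through N6. Two new carbon-carbon bonds form. C2-N6 drops to a single bond, the triple bond C5-C8 becomes the double bond of the ring, and the formal charges are gone. N6-C1 is drawn single on both sides.

How many ways are there to do this? Two. On path 2, C2 bonds to C5 and C1 bonds to C8: `C=C/[CH:2]=[N+:6](\C)[CH2-:1].C[C:8]#[C:5]c1ccoc1>>C=C[C@H:2]1[N:6](C)[CH2:1][C:8](C)=[C:5]1c1ccoc1`. Walk round the new ring and you meet N6, C1, C8, C5, C2, and then N6 again. The furan ring stands on the ring carbon bonded to C2, and the methyl group on the ring carbon bonded to C1, as in `C=C[C@@H:2]1[C:5](c2ccoc2)=[C:8](C)[CH2:1][N:6]1C`. On path 1 the alkyne goes the other way round, with C2 bonding to C8 and C1 bonding to C5: `C=C/[CH:2]=[N+:6](\C)[CH2-:1].C[C:8]#[C:5]c1ccoc1>>C=C[C@H:2]1[N:6](C)[CH2:1][C:5](c2ccoc2)=[C:8]1C`. Now the walk runs N6, C1, C5, C8, C2, and the product is `C=C[C@@H:2]1[C:8](C)=[C:5](c2ccoc2)[CH2:1][N:6]1C`. You have the same ring and the same vinyl group on C2; the furan ring and the methyl group have swapped places.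

That leaves three open questions. How far has each new bond come at each transition state? How high is each barrier? And do the two new bonds of a path move at one pace?

Take path 2. At its transition state, as at that of path 1, the reacting atoms form a ring of five atoms. To speak of progress you need a measure, and here the bond orders are of Wiberg's kind, in the IAO basis, at B3LYP-D3(BJ)/def2-SVP. C2-C5 stands at 12% of its change in bond order at the transition state of path 2, and C1-C8 stands at 25% of its change in bond order. Turn now to path 1, where the new bonds are C2-C8 and C1-C5. C2-C8 stands at 19% of its change in bond order at the transition state of path 1, and C1-C5 stands at 23% of its change in bond order.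

Now for the energy. Note the convention: what follows is electronic energy at ωB97M-V/def2-TZVP on geometries from B3LYP-D3(BJ)/def2-SVP in the gas phase, with each barrier counted from the separated molecules, wherever nothing else is named. Put the two paths side by side, and the barrier in electronic energy above the separated molecules at ωB97M-V/def2-TZVP//B3LYP-D3(BJ)/def2-SVP in the gas phase on path 1, 2.3 kcal/mol, and that on path 2, 2.1 kcal/mol, are about the same. How wide is the gap? The barrier in electronic energy above the separated molecules at ωB97M-V/def2-TZVP//B3LYP-D3(BJ)/def2-SVP in the gas phase of path 2 and that of path 1 lie 0.2 kcal/mol apart, which counts as about the same. Which path do you name, then? Path 2 and path 1 lie too close to name a winner.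

What sets the two transition states apart? Begin with their place along the path. The transition state is early in both paths. How much of the bond change has been made overall? Here the mean share of their change in bond order that the two forming bonds have made at the transition state of path 1, 21%, and that at the transition state of path 2, 19%, are about the same. And the balance between the two new bonds of one path? Take path 1: at the transition state of path 1, C1-C5 and C2-C8 are about equally far along. For both paths, put in one number, the synchronicity at the transition state of path 2, 0.65, is smaller than that at the transition state of path 1, 0.90.

What about the two products? The reaction energy in electronic energy between the separate, relaxed molecules of the two sides at ωB97M-V/def2-TZVP//B3LYP-D3(BJ)/def2-SVP in the gas phase on path 1, -82.2 kcal/mol, and that on path 2, -82.0 kcal/mol, are about the same. And at the level of the geometries themselves? There, the barrier in electronic energy above the separated molecules at B3LYP-D3(BJ)/def2-SVP in the gas phase on path 2, -1.4 kcal/mol, is lower than that on path 1, 0.5 kcal/mol.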